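The structure is `c1(Br)ccc(cc1)C[C@H](C[C:8](=O)[C:3]1([SH:4])[CH2:10][CH2:2][N:5]([C:7]([CH3:9])=O)[CH2:6][CH2:1]1)C(=O)O`. At the acid end, the carboxylic acid carbon is bonded to a methine carbon that carries a bromobenzyl arm; a methylene then leads to the ketone carbon C8, which is bonded to the ring carbon C3. OrbMol v2 (a neural network potential) supplied geometries and energies. C3 also carries the thiol sulfur S4, and the ring runs from C3 through C1 and C6 on one side and through C10 and C2 on the other to N5, which carries the acetyl carbon C7 and its methyl C9. No bond forms or breaks: this is a piperidine ring passing out of its chair. The moving part is the chain C6-C1-C3-C10-C2-N5, whose end atoms are bonded to each other. The chair is the one in which S4 on C3 is axial and C8 on C3 is equatorial. The path starts from this chair, which need not be the lower one. From the chair the ring moves to a twist-boat.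

The forecaster began from the familiar cost of taking a saturated ring of this size from a chair to a twist-boat, and then adjusted it. N5 looked almost planar, its lone pair shared with the acetyl carbonyl at C7, which left the ring already somewhat flattened there, with torsions that cost less to distort and no axial hydrogen on nitrogen to eclipse; both the barrier and the twist-boat energy were taken down a little. At C3 the axial sulfur seemed large but long-bonded, with only mild cross-ring contact to relieve, while the equatorial ketone carbon C8 risked being pushed into a crowded flagpole-like site, and the two effects were judged almost to cancel. The acetyl group was expected to stay planar with small adjustments, C9 and the carbonyl oxygen remaining beside C2 and C6. The long acid and bromoaryl arm lay far from the ring and seemed likely to follow passively, perhaps losing a little folding contact in the twist form, while the contact between the thiol hydrogen and the ketone oxygen might shift a little. The forecaster therefore settled on a barrier and a twist-boat energy each somewhat below the familiar values.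

The calculation follows the ring along this single step. The potential was built to copy ωB97M-V/def2-TZVPD. The total pucker of the ring reads 0.58 Å in the transition structure, against 0.54 Å in the chair and 0.74 Å in the twist-boat. The total of the bond angles around N5 moves from about 360° through 360° at the saddle point to about 360°. The twist about C7-N5 (zero when flat) is about 5° at the saddle point. Energies are gas-phase electronic energy, counted from the first minimum. The step has a barrier of 7.5 kcal/mol. A single initial conformer stands behind the barrier. The guess for the barrier, 9.8 kcal/mol, was 2.3 kcal/mol too high. The end lies 4.0 kcal/mol above the start. The end minimum holds a return barrier of 3.5 kcal/mol. On end minus start the forecaster named 4.6 kcal/mol, which is 0.6 kcal/mol too high. The step stops before the other chair, which was left out.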